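Read the groups first in `C[C:4](C)=[S+:6][O-:8].C[C:7]#[C:5]C(F)F>>C[C:4]1(C)[S:6][O:8][C:5](C(F)F)=[C:7]1C`. C4 carries two methyl groups and is doubly bonded to S6, and S6 carries O8. On the other partner, C7 carries a methyl group, and C5 next to it carries a difluoromethyl group. The step drawn here, read from left to right, is a 1,3-dipolar cycloaddition of a sulfine (a thiocarbonyl oxide) to an alkyne.

From the drawing, new bonds have to close at C4-C7 and O8-C5. C4-S6 drops to a single bond and C7-C5 drops to a double bond. The reacting atoms C4, S6, O8, C5 and C7 make a ring of five atoms at the transition state.

Before any calculation, a forecaster looked at these structures. The forecaster reasoned that the two methyl groups on C4 would get in the way of C7. It reasoned that the sulfine would be a sluggish dipole with a weakly nucleophilic oxygen end. The forecaster expected the difluoromethyl group on C5 to draw electron density and ease the barrier. It expected the methyl group on C7 to add some resistance. It argued that the alkyne would have to bend considerably on the way to the transition state. The forecaster guessed a barrier from these points. For the reaction energy, the forecaster reasoned that two new bonds would replace two pi bonds. It expected a strongly downhill step with a carbon-carbon double bond kept in the ring. It expected the weak sulfur-oxygen bond to temper the gain.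

A chemist planning this step wants one figure first, and then wants to know what that figure depends on. To put figures on the climb, the level is ωB97M-V/def2-TZVP//B3LYP-D3(BJ)/def2-SVP in the gas phase and the energies are given in electronic energy, unless something else is named; a barrier is counted from the complex of the two partners. The calculation gives a barrier in electronic energy above the complex of the two partners at ωB97M-V/def2-TZVP//B3LYP-D3(BJ)/def2-SVP in the gas phase that comes to 30.2 kcal/mol. The blind forecast of 23.0 kcal/mol for the barrier in electronic energy above the complex of the two partners at ωB97M-V/def2-TZVP//B3LYP-D3(BJ)/def2-SVP in the gas phase was 7.2 kcal/mol too low.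

The next question is what kind of energy is being quoted. With zero-point energy counted in, the step shows a barrier in electronic energy with zero-point energy above the complex of the two partners at ωB97M-V/def2-TZVP//B3LYP-D3(BJ)/def2-SVP in the gas phase that comes to 30.7 kcal/mol. As an enthalpy, the same saddle point gives a barrier in enthalpy above the complex of the two partners at ωB97M-V/def2-TZVP//B3LYP-D3(BJ)/def2-SVP in the gas phase that comes to 29.4 kcal/mol. Moving on to free energy brings a barrier in free energy (harmonic, 1 atm) above the complex of the two partners at ωB97M-V/def2-TZVP//B3LYP-D3(BJ)/def2-SVP in the gas phase that comes to 34.1 kcal/mol. Treating the low modes differently brings a barrier in free energy (low modes after Grimme, 1 atm) above the complex of the two partners at ωB97M-V/def2-TZVP//B3LYP-D3(BJ)/def2-SVP in the gas phase that comes to 32.7 kcal/mol.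

The standard state of a free energy for dissolved molecules is the reference concentration at which each species is counted, here the molar one. On that footing the step has a barrier in free energy (harmonic, 1 M) above the complex of the two partners at ωB97M-V/def2-TZVP//B3LYP-D3(BJ)/def2-SVP in the gas phase that comes to 34.1 kcal/mol. With the low modes treated as before, it has a barrier in free energy (low modes after Grimme, 1 M) above the complex of the two partners at ωB97M-V/def2-TZVP//B3LYP-D3(BJ)/def2-SVP in the gas phase that comes to 32.7 kcal/mol.

Now keep the structures and change the method. Keeping the structures of the saddle point and of the minima on both sides as B3LYP-D3(BJ)/def2-SVP gave them, the barrier in electronic energy above the complex of the two partners in the gas phase is 23.8 kcal/mol at B3LYP-D3(BJ)/def2-SVP, 22.6 kcal/mol at PBE0-D3(BJ)/def2-SVP, 27.3 kcal/mol at ωB97X-D/def2-SVP and 30.2 kcal/mol at ωB97M-V/def2-TZVP. Taking the first of the single-point methods, in electronic energy in the gas phase, the change from B3LYP-D3(BJ)/def2-SVP to PBE0-D3(BJ)/def2-SVP//B3LYP-D3(BJ)/def2-SVP lowers the barrier, counted from the complex of the two partners, by 1.2 kcal/mol. For the next one, in electronic energy in the gas phase, the change from B3LYP-D3(BJ)/def2-SVP to ωB97X-D/def2-SVP//B3LYP-D3(BJ)/def2-SVP raises the barrier, counted from the complex of the two partners, by 3.5 kcal/mol.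

Solvent comes last. For acetonitrile, going from the gas phase to a conductor-like polarizable continuum model of acetonitrile at B3LYP-D3(BJ)/def2-SVP, in electronic energy, raises the barrier, counted from the complex of the two partners, by 1.1 kcal/mol. In the second continuum treatment, going from the gas phase to the SMD (solvation model based on density) continuum model of acetonitrile at B3LYP-D3(BJ)/def2-SVP, in electronic energy, moves the barrier, counted from the complex of the two partners, by 0.9 kcal/mol, which counts as about the same. For toluene, going from the gas phase to a conductor-like polarizable continuum model of toluene at B3LYP-D3(BJ)/def2-SVP, in electronic energy, moves the barrier, counted from the complex of the two partners, by 0.6 kcal/mol, which counts as about the same. With its second treatment, going from the gas phase to the SMD (solvation model based on density) continuum model of toluene at B3LYP-D3(BJ)/def2-SVP, in electronic energy, moves the barrier, counted from the complex of the two partners, by 0.7 kcal/mol, which counts as about the same.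

That leaves the ring product `CC1=C(C(F)F)OSC1(C)C`. The step has a reaction energy in electronic energy between the minima at the two ends of the path at ωB97M-V/def2-TZVP//B3LYP-D3(BJ)/def2-SVP in the gas phase that comes to -40.4 kcal/mol. The blind forecast of -46.0 kcal/mol for the reaction energy in electronic energy between the minima at the two ends of the path at ωB97M-V/def2-TZVP//B3LYP-D3(BJ)/def2-SVP in the gas phase was 5.6 kcal/mol too low. The step also has a reaction energy in electronic energy between the minima at the two ends of the path at B3LYP-D3(BJ)/def2-SVP in the gas phase that comes to -47.9 kcal/mol.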